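On seeing the vinyl ether `C=COCC(=C)CO` next to the aldehyde `C=C(CO)CCC=O`, the forecaster thought at once of a sigmatropic shift within an allyl vinyl ether. The drawn structures set the task. The labelled reaction is `OC[C:8]([CH2:4][O:7][CH:6]=[CH2:9])=[CH2:2]>>OC[C:8](=[CH2:4])[CH2:2][CH2:9][CH:6]=[O:7]`. Six atoms take part: C2, C8, C4, O7, C6 and C9. The bond C9-C2 forms and the bond O7-C4 breaks. C6-O7 rises to a double bond, and so does C4-C8. C9-C6 drops to a single bond, and C8-C2 does the same. The ether oxygen O7 thus ends as the oxygen of an aldehyde, and C4 ends as a terminal methylene carbon. A hydroxymethyl group stands on C8, the middle carbon of the allyl part, and it is carried along unchanged.

The forecaster reasoned that this hydroxymethyl group would change the electron demand of the shift only slightly. In the forecaster's view a saturated carbon substituent on C8 should conjugate with none of the changing bonds, and it should help only through a slight stabilisation of the partly delocalised allyl fragment. The forecaster argued that the vinyl end carries nothing that could ease the shift. The barrier was therefore expected to lie close to that of the unsubstituted parent ether. For the geometry, the forecaster pictured a carbon-oxygen bond already stretched while the new carbon-carbon contact would still be long. The forecaster judged that such a geometry would look neither like the ether nor like the aldehyde, and it reasoned that the saddle point should stand in the middle of the path.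

The optimised saddle point is taken up next, beginning with its shape. The reacting atoms form a ring of six atoms in a chair arrangement, and the structure has a single imaginary frequency of 425i cm-1. Within that mode, of the stretching of the two forming and breaking bonds in the imaginary mode, C9-C2 makes up 47%, and of the stretching of the two forming and breaking bonds in the imaginary mode, O7-C4 makes up 53%. The new carbon-carbon contact comes from the optimisation as C9-C2 at 2.40 Å at the transition state, to be set against C9-C2 at 1.55 Å at the product end of the path. On this distance, the blind forecast of 2.25 Å for C9-C2 at the transition state came out 0.15 Å too short, which counts as a hit. The ether bond starts out with O7-C4 at 1.43 Å at the reactant end of the path, and the saddle point has O7-C4 at 1.94 Å at the transition state. The forecast of 1.92 Å for O7-C4 came out 0.02 Å too short, which counts as a hit.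

Lengths alone leave open how far each bond has come, and bond orders address that question. A word on definitions: bond orders are Wiberg bond orders in the IAO basis and charges are IAO charges, at B3LYP-D3(BJ)/def2-SVP. The saddle point shows a C9-C2 bond order of 0.29 at the transition state and an O7-C4 bond order of 0.43. Around the ring, the calculation finds a C6-O7 bond order of 1.35 and a C4-C8 bond order of 1.36. The two former double bonds carry a C9-C6 bond order of 1.55 and a C8-C2 bond order of 1.53. Expressed as progress, C9-C2 stands at 30% of its change in bond order, whereas O7-C4 stands at 54% of its change in bond order. Accordingly, at the transition state, O7-C4 is further along than C9-C2, and the path has a single stage. The overall measure is this: on average the two forming and breaking bonds stand at 42% of their change in bond order at the transition state. As to the place of the saddle point on the path, the blind forecast that the transition state would be central holds: this is a central transition state.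

The charges can be followed on the same footing. The oxygen goes from a charge of -0.34 e on O7 at the reactant end of the path to a charge of -0.42 e on O7 at the transition state. The carbon it leaves goes from a charge of -0.05 e on C4 at the reactant end of the path to a charge of -0.13 e on C4 at the transition state.

The energies remain. The convention is as follows: barriers are counted from the reactant at its lowest located minimum; unless something else is named they are given in electronic energy, in the gas phase, at ωB97M-V/def2-TZVP//B3LYP-D3(BJ)/def2-SVP. For the reaction as a whole the computation yields a reaction energy in electronic energy between the separate, relaxed molecules of the two sides at ωB97M-V/def2-TZVP//B3LYP-D3(BJ)/def2-SVP in the gas phase that comes to -19.1 kcal/mol. A polar medium was tested as well: going from the gas phase to the SMD (solvation model based on density) continuum model of acetonitrile at B3LYP-D3(BJ)/def2-SVP, in electronic energy, moves the barrier, counted from the reactant at its lowest located minimum, by 0.6 kcal/mol, which counts as about the same. The height of the saddle point depends on the functional; one of the hybrid functionals gives a barrier in electronic energy above the reactant at its lowest located minimum at PBE0-D3(BJ)/def2-TZVP//B3LYP-D3(BJ)/def2-SVP in the gas phase that comes to 27.9 kcal/mol. At the reference level the chair saddle point has a barrier in electronic energy above the reactant at its lowest located minimum at ωB97M-V/def2-TZVP//B3LYP-D3(BJ)/def2-SVP in the gas phase that comes to 31.5 kcal/mol. Here the blind forecast of 28.0 kcal/mol for the barrier in electronic energy above the reactant at its lowest located minimum at ωB97M-V/def2-TZVP//B3LYP-D3(BJ)/def2-SVP in the gas phase came out 3.5 kcal/mol too low.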